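In `[N-:6]=[N+:8]=[O:4].COC(=O)O[CH:7]=[C:9](C)C>>COC(=O)O[C@H:7]1[O:4][N:8]=[N:6][C:9]1(C)C` the bonds to be made are O4-C7 and N6-C9, and O4-N8 and C7-C9 each drop to a single bond. As drawn, from left to right, this step is a 1,3-dipolar cycloaddition of nitrous oxide to an alkene. Nitrous oxide is a chain of three atoms: N6 at one end with the formal negative charge, N8 in the centre with the formal positive charge, and O4 at the other end, each link drawn as a double bond. The alkene has its double bond between C7 and C9. C7 bears one hydrogen and the oxygen of a methyl carbonate group, and C9 bears two methyl groups. Each new bond joins one end of the chain to one alkene carbon, and no atom leaves either molecule. The product is a five-membered ring of C7, O4, N8, N6 and C9, with a double bond between N6 and N8 and no formal charge on either nitrogen. C7 now bears the ring oxygen O4, its hydrogen and the carbonate oxygen, and it is drawn as a stereocentre with one defined configuration. C9 now bears N6 and its two methyl groups. In this class two molecules meet at the saddle point; its barriers here are measured from the separated molecules, at B3LYP-D3(BJ)/def2-SVP, on that level's own geometries and harmonic frequencies, each gas ideal at 1 atm, 298.15 K. A free energy of activation holds more than the electronic barrier: the changes in zero-point energy and thermal enthalpy, and the entropy change times minus the temperature. This step's correction, +12.3 kcal/mol, is the barrier in free energy, 36.5 kcal/mol, less the electronic barrier, 24.2 kcal/mol. By itself the entropy term is +12.3 kcal/mol: two molecules that moved freely are one unit at the saddle point, and that motion is now vibration. Four in five corrections among 284 counted steps of this class fall between +11.7 kcal/mol and +12.7 kcal/mol; the median is +12.1 kcal/mol; the step told here lies inside that range. Add 12.1 kcal/mol to a further step's electronic barrier to estimate its barrier in free energy; of the class's counted steps at least four in five lay within the margin, 0.6 kcal/mol. On this step the rule predicts 36.3 kcal/mol, the calculation finds 36.5 kcal/mol, 0.2 kcal/mol away, inside the margin.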